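The question set is which bonds change in `C=[CH:3][C:1](O)(N(C)N)[OH:9]>>C=[CH2:3].CN(N)[C:1](O)=[O:9]`, where on the path the transition state lies, and how high the barrier is.

The answer begins at C1, the carbon at the centre of the reactant. It carries four groups through single bonds: the hydroxyl group of O9, a second hydroxyl group, a nitrogen that bears a methyl group and an amino group, and the vinyl group through C3. C3 is the inner carbon of that vinyl group. It holds one hydrogen and is doubly bonded to a methylene end. O9 carries H9, the hydrogen that moves. No atom in the drawing has a formal charge.

The products are ethylene, `C=[CH2:3]`, and `CN(N)[C:1](=[O:9])O`. Comparing the two sides, C3-H9 forms, O9-H9 breaks, C1-C3 breaks, and C1-O9 rises to a double bond. The second hydroxyl group and the nitrogen stay on C1, and the carbon-carbon double bond of the vinyl group is drawn double on both sides. At the transition state the reacting atoms C1, C3, H9 and O9 form a ring of four atoms.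

From these structures one would expect a hydrogen transfer through a ring of four atoms to be expensive. The forecaster reasoned that the two hydroxyl oxygens and the nitrogen on C1 would push lone-pair density into C1 as C1-C3 stretched. To the forecaster, the C1 fragment would behave like a stabilised cationic centre waiting to collapse into a carbonyl group. The forecaster expected a barrier under that of an unassisted four-centre elimination. It thought that H9 would still have to reach a doubly bonded carbon in a tight ring, and that this would keep the cost up.

On the sequence, the forecaster reasoned that the lone-pair push would make C1-C3 the soft part of the step. It expected C1-C3 to lengthen first and to build negative character on C3 and cationic character on C1. It thought that only then would the now acidic H9 swing across to C3, and that O9 would relax into the carbonyl group. The forecaster concluded that C1-C3 would change before C3-H9 and that the path would run in two stages through one saddle point. The forecaster pictured the heavy atoms already well apart at the saddle point and H9 only partly moved. It concluded that the transition state would be central.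

Now to the calculation, followed from the reactant end of the path toward the product end. Two conventions apply to everything that comes. Unless something else is named, an energy here is an electronic energy at B3LYP-D3(BJ)/def2-SVP in the gas phase, and a barrier is counted from the minimum at the reactant end of the path. By bond order is meant the Wiberg bond order in the IAO basis.

The things to watch along the path are the distance from C3 to H9, the O9-H9 bond and C1-C3. The opening of the stretch comes up for inspection here. At 2% of the stretch of the path in which the bonds change the electronic energy at B3LYP-D3(BJ)/def2-SVP in the gas phase is 21.2 kcal/mol above the minimum at the reactant end of the path, with C3-H9 at 2.26 Å (bond order 0.01), O9-H9 at 0.97 Å (0.85), C1-C3 at 1.82 Å (0.82). The next place to look at these same three contacts lies further on, at the middle of the stretch. At 50% of that stretch the energy is 51.6 kcal/mol, with C3-H9 at 1.94 Å (bond order 0.07), O9-H9 at 0.97 Å (0.74), C1-C3 at 2.23 Å (0.47). At 50% of that stretch the path is not yet at its end: the energy there lies 69.2 kcal/mol above the minimum at the product end of the path. The reaction as a whole has a -17.6 kcal/mol reaction energy in electronic energy between the minima at the two ends of the path at B3LYP-D3(BJ)/def2-SVP in the gas phase.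

Where on this stretch does the transition state lie? The transition state comes at 67% of the stretch of the path in which the bonds change. The blind forecast that the transition state would be central holds: judged by how far the bond changes have come, the transition state is central.

How high does the saddle point stand? The climb to it comes out as a barrier in electronic energy above the minimum at the reactant end of the path at B3LYP-D3(BJ)/def2-SVP in the gas phase that comes to 58.0 kcal/mol. Beside it stands a barrier in electronic energy above the minimum at the reactant end of the path at ωB97M-V/def2-TZVP//B3LYP-D3(BJ)/def2-SVP in the gas phase that comes to 62.8 kcal/mol. As for the height, the blind forecast of 40.0 kcal/mol for the barrier in electronic energy above the minimum at the reactant end of the path at B3LYP-D3(BJ)/def2-SVP in the gas phase lies 18.0 kcal/mol under the calculated value.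

How do the changing bonds move relative to one another, and where does each reach the midpoint of its change? C1-C3 reaches half of its change at 49% of the stretch of the path in which the bonds change. O9-H9 reaches half of its change at 71% of that stretch, and C3-H9 reaches half of its change at 74% of that stretch. Along the path O9-H9 and C3-H9 change together. At the transition state, C3-H9 is less advanced than C1-C3, and at the transition state, C1-C3 is further along than O9-H9. On the sequence of the bonds, the blind forecast that C1-C3 would change before C3-H9 along the path has the numbers leaning in its favour: they put C1-C3 ahead, though not by enough on every measure for a firm call. The forecast that the path would run in two stages does not hold: along the path the bonds change in one stage.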